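Start with the drawing. In `C[CH:3]=[N+:1]=[N-:9]`, C3 carries a methyl group and a hydrogen and is bonded to N1, and N9 is the terminal nitrogen. In `C/[CH:8]=[N:5]/c1ccc(F)cc1`, C8 also carries a methyl group and a hydrogen, and its neighbour N5 carries a phenyl ring with a fluorine atom in the para position. The drawn product is `C[C@H:3]1[N:1]=[N:9][N:5](c2ccc(F)cc2)[C@H:8]1C`. Two bonds form, C3-C8 and N9-N5, and a five-membered ring closes. C3-N1 drops to a single bond, and C8-N5 drops to a single bond.

As drawn, from left to right, this step is a 1,3-dipolar cycloaddition of a diazo compound to an imine.

What has to be known once the ends of the step are drawn? How high is the saddle point between them? Where does the count of that height begin? How far does the answer depend on the method chosen? And where does the path end? A height means nothing until its terms are stated, so these come ahead of any value. The level is ωB97M-V/def2-TZVP//B3LYP-D3(BJ)/def2-SVP in the gas phase and the energies are given in electronic energy, unless something else is named; a barrier is counted from the separated molecules.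

On those terms, the saddle point comes out with a 15.7 kcal/mol barrier in electronic energy above the separated molecules at ωB97M-V/def2-TZVP//B3LYP-D3(BJ)/def2-SVP in the gas phase. A sceptic now asks about the zero. The two partners also form a complex, and that complex offers a second place to begin. That start yields a 20.3 kcal/mol barrier in electronic energy above the complex of the two partners at ωB97M-V/def2-TZVP//B3LYP-D3(BJ)/def2-SVP in the gas phase.

How far apart do the two zeros lie on the method that supplied the geometries? Counted from the complex of the two partners the barrier in electronic energy at B3LYP-D3(BJ)/def2-SVP in the gas phase is 6.3 kcal/mol higher than counted from the separated molecules. Keep basis-set superposition in mind: with a double-zeta basis, partners that sit close use each other's basis functions, so the complex and the saddle point both come out a few kcal/mol too low relative to the separated molecules.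

The next thing to test is the method. Keep the structures, replace the energy calculation, and read the height again. The barrier in electronic energy above the separated molecules in the gas phase, always with the saddle point and the minima on both sides as optimised at B3LYP-D3(BJ)/def2-SVP, comes to 12.3 kcal/mol at B3LYP-D3(BJ)/def2-SVP, 19.5 kcal/mol at B3LYP/6-31G(d), 15.0 kcal/mol at ωB97X-D/6-311+G(d,p), 14.9 kcal/mol at ωB97X-D/def2-SVP and 15.7 kcal/mol at ωB97M-V/def2-TZVP.

Each of these can also be set against the method that supplied the geometries. Begin with the older pairing of functional and basis set. Set against B3LYP-D3(BJ)/def2-SVP, B3LYP/6-31G(d)//B3LYP-D3(BJ)/def2-SVP raises the barrier, counted from the separated molecules, by 7.2 kcal/mol, both in electronic energy in the gas phase.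

What of the two remaining comparisons? Set against B3LYP-D3(BJ)/def2-SVP, ωB97X-D/6-311+G(d,p)//B3LYP-D3(BJ)/def2-SVP raises the barrier, counted from the separated molecules, by 2.7 kcal/mol, both in electronic energy in the gas phase, and set against B3LYP-D3(BJ)/def2-SVP, ωB97X-D/def2-SVP//B3LYP-D3(BJ)/def2-SVP raises the barrier, counted from the separated molecules, by 2.6 kcal/mol, both in electronic energy in the gas phase.

One question about the climb remains: what does a continuum around the molecules do to it? Two models of one solvent come first. Going from the gas phase to a conductor-like polarizable continuum model of acetonitrile at B3LYP-D3(BJ)/def2-SVP, in electronic energy, lowers the barrier, counted from the separated molecules, by 1.3 kcal/mol, and going from the gas phase to the SMD (solvation model based on density) continuum model of acetonitrile at B3LYP-D3(BJ)/def2-SVP, in electronic energy, lowers the barrier, counted from the separated molecules, by 1.8 kcal/mol.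

The same two models then go to a second solvent. Going from the gas phase to a conductor-like polarizable continuum model of toluene at B3LYP-D3(BJ)/def2-SVP, in electronic energy, moves the barrier, counted from the separated molecules, by 0.6 kcal/mol, which counts as about the same, and going from the gas phase to the SMD (solvation model based on density) continuum model of toluene at B3LYP-D3(BJ)/def2-SVP, in electronic energy, moves the barrier, counted from the separated molecules, by 0.2 kcal/mol, which counts as about the same.

That leaves the far end of the path, where the five-membered ring stands closed.

The geometry's own method reports a reaction energy of -21.2 kcal/mol in electronic energy between the minima at the two ends of the path at B3LYP-D3(BJ)/def2-SVP in the gas phase.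

The step ends with a reaction energy of -25.0 kcal/mol in electronic energy between the minima at the two ends of the path at ωB97M-V/def2-TZVP//B3LYP-D3(BJ)/def2-SVP in the gas phase.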